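Take the structures as drawn: `c1ccccc1CO/N=c1\c2c([n:6]c[nH]1)[nH]cn2.C(=C)[CH2:3][Br:7]>>n1c[nH]c2c1/c([nH]c[n+:6]2[CH2:3]C=C)=N\OCc1ccccc1.[Br-:7]`. N6 belongs to the six-membered ring and carries no hydrogen; its neighbours are a ring carbon bearing hydrogen and a ring-fusion carbon shared with the five-membered ring. Across the six-membered ring from N6 stands the carbon with the benzyloxyimino group, and two other ring nitrogens carry hydrogen. C3 is a methylene carbon that bears Br7 and a vinyl group. Comparing the two sides, N6-C3 forms and C3-Br7 breaks, so both changes meet at C3. The product has a positive charge on N6, with bromide as a separate ion.

The step is an SN2 attack on an alkyl halide by the ring nitrogen of a pyridine-type ring.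

What has to be known about this step? The geometry comes ahead of any energy. How long are the two changing bonds at the saddle point, and against what are those lengths to be read? The yardstick for the breaking bond is C3-Br7 at 1.96 Å in the path's first minimum, and for the forming bond it is N6-C3 at 1.49 Å at the path's end. The optimised structure has 1.92 Å for N6-C3 and 2.56 Å for C3-Br7 at the saddle.

Lengths alone leave a question open: how much bonding do N6-C3 and C3-Br7 carry in that structure? Here Wiberg bond orders and charges stem from GFN2-xTB. The calculation assigns N6-C3 with a bond order of 0.36 in the transition state, beside C3-Br7 with a bond order of 0.45.

Which partner supplies the electrons for N6-C3? The substrate has given up charge at the transition state, and the allyl bromide has taken up charge at the transition state.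

One question remains: how high is the climb? The source of geometries and energies is OrbMol v2, a neural network potential. For the energy, counting starts at the two partners' complex, in gas-phase free energy (Grimme's treatment of low modes, 1 atm and 298 K), if nothing else is said. The calculation arrives at a barrier that comes to 35.0 kcal/mol. The barrier is that of one starting conformer. The potential stands in for ωB97M-V/def2-TZVPD.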